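In `C[c:8]1[n:5][n:6][cH:10][n:7][n:11]1.C1CC1[CH:2]=[CH2:4]>>C[C@:8]12[N:5]=[N:6][C@H:10]([N:7]=[N:11]1)[C@H:2](C1CC1)[CH2:4]2` two bonds have to be made, C8-C4 and C10-C2, and no bond is broken outright. The step drawn here, read from left to right, is a Diels-Alder reaction of an azine with an alkene.

The azine is `C[c:8]1[n:5][n:6][cH:10][n:7][n:11]1`, a six-membered ring of four nitrogens and two carbons, in the sequence C8, N5, N6, C10, N7, N11. Its two ring carbons stand opposite one another, and they are the two ring atoms that take up new bonds. C8 carries a methyl group and C10 carries one hydrogen. Each is flanked by two ring nitrogens: N5 and N11 at C8, N6 and N7 at C10. The alkene is `[CH2:4]=[CH:2]C1CC1`, with its double bond between C2 and C4. C2 carries a hydrogen and a cyclopropyl ring, and no bond of that ring stands among those that change. C4 is a methylene end with two hydrogens. As drawn, C4 joins the methyl-bearing C8, and C2 joins C10.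

Within the azine ring, C8-N5, C8-N11, N6-C10 and N7-C10 each drop to a single bond, and N5-N6 and N11-N7 each rise to a double bond. C4-C2 drops to a single bond.

The product `C[C@:8]12[CH2:4][C@@H:2](C3CC3)[C@H:10]([N:6]=[N:5]1)[N:7]=[N:11]2` is a bicyclic cage with C8 and C10 as bridgeheads, linked by three two-atom bridges: N5 and N6, N11 and N7, and the new saturated bridge of C4 and C2. C8 now bears the methyl group, N5, N11 and C4. C10 bears its hydrogen, N6, N7 and C2. C2 bears its hydrogen, the cyclopropyl ring, C4 and C10, and C4 bears two hydrogens, C2 and C8.

The geometries come from B3LYP-D3(BJ)/def2-SVP; the barriers, electronic energies in the gas phase, count from the separated molecules. At B3LYP/def2-SVP this step's barrier is 18.9 kcal/mol, at B3LYP-D3(BJ)/def2-SVP 9.1 kcal/mol: a move by -9.8 kcal/mol. The class's own record, 221 steps computed alike: a median move of -10.9 kcal/mol, eight of ten from -12.2 kcal/mol to -9.5 kcal/mol: this step lies inside that span. For a next step of this class computed alike: add the class's median to the barrier at B3LYP/def2-SVP and allow for 1.4 kcal/mol: so near the sum came to the barrier at B3LYP-D3(BJ)/def2-SVP in eight of ten or more of these steps. For this step too the sum came within the allowance: 8.0 kcal/mol, 1.1 kcal/mol from its barrier at B3LYP-D3(BJ)/def2-SVP.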